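`C1CCC([C@@H:1]([CH:9]=[CH2:2])[S:6][C:5]#[N:7])C1>>C1CCC(/[CH:1]=[CH:9]/[CH2:2][N:7]=[C:5]=[S:6])C1`

`C1COC([C@@H:1]([CH:9]=[CH2:2])[S:6][C:5]#[N:7])O1>>C1COC(/[CH:1]=[CH:9]/[CH2:2][N:7]=[C:5]=[S:6])O1`

As drawn, from left to right, either reaction is a [3,3]-sigmatropic rearrangement of an allylic cyanate or thiocyanate to an isocyanate or isothiocyanate.

The two reactants differ in one group, the substituent on C1. In the cyclopentyl member, C1 carries a saturated carbocycle of five carbon atoms. In the 1,3-dioxolan-2-yl member, it carries a ring of five atoms in which the carbon joined to C1 stands between two oxygen atoms, with two methylene carbons closing the ring. C1 is itself a reacting atom, and the changed group sits directly on it. Each reactant is a secondary allylic thiocyanate: besides the ring group and one hydrogen, C1 bears the vinyl unit of C9 and C2 and the sulfur atom S6, which is joined to the cyano carbon C5, with N7 at the nitrile end. In both reactions N7-C2 forms and S6-C1 breaks. C9-C2 drops to a single bond, and C1-C9 rises to a double bond, drawn trans. C5-S6 rises to a double bond, and N7-C5, a triple bond in the reactant, is a double bond in the product. Each product is an allylic isothiocyanate: N7 sits on the methylene carbon C2, and the ring group remains on C1, now an alkene carbon.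

A barrier means, for both members, the height above the reactant at its lowest located minimum; a gap is called only where it is larger than 1.0 kcal/mol; all barriers here are electronic energies in the gas phase; both levels use one set of geometries, optimised at B3LYP-D3(BJ)/def2-SVP. At B3LYP-D3(BJ)/def2-SVP one finds a barrier of 16.3 kcal/mol for the cyclopentyl member and of 16.5 kcal/mol for the 1,3-dioxolan-2-yl member, a gap of 0.2 kcal/mol: too close to call. At B3LYP-D3(BJ)/def2-TZVP the calculation gives 16.5 kcal/mol for the cyclopentyl member and 17.7 kcal/mol for the 1,3-dioxolan-2-yl member; the gap is 1.2 kcal/mol, and the lower barrier is the cyclopentyl member's. The change from B3LYP-D3(BJ)/def2-SVP to B3LYP-D3(BJ)/def2-TZVP moves the cyclopentyl member's barrier by +0.2 kcal/mol and the 1,3-dioxolan-2-yl member's by +1.2 kcal/mol; the 1,3-dioxolan-2-yl member's barrier less the cyclopentyl member's makes a gap of +0.2 kcal/mol before the change and of +1.2 kcal/mol after, a move of 1.0 kcal/mol. For the 206 pairs counted in this class, which 148 reactions make up, a gap moves by 0.4 kcal/mol in the median where a barrier moves by 2.0 kcal/mol (sizes alone), and by 0.7 kcal/mol or less in eight pairs of ten; 141 of the pairs have a gap that is called at B3LYP-D3(BJ)/def2-SVP: at B3LYP-D3(BJ)/def2-TZVP the order is kept in 134 of these, turned round in none and too close to call in 7; the count takes in this pair too. Turning to a further pair of the class, the gap at B3LYP-D3(BJ)/def2-SVP carries over to B3LYP-D3(BJ)/def2-TZVP as it is, within 0.7 kcal/mol in eight cases of ten; a single barrier is another matter: its median move, 2.0 kcal/mol, is at least twice the gap's, 0.4 kcal/mol; how true either level is lies outside these numbers. Worked on this pair: a move of 1.0 kcal/mol, beyond the allowance of 0.7 kcal/mol; and an order that cannot be called at B3LYP-D3(BJ)/def2-SVP is called at B3LYP-D3(BJ)/def2-TZVP: the lower barrier is the cyclopentyl member's.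

How often such an estimate holds was counted on some computed cases of the class; for further cases it may hold less often.

With the geometries unchanged, a better level, ωB97M-V/def2-TZVP, gives barriers of 24.8 kcal/mol for the cyclopentyl member and 25.5 kcal/mol for the 1,3-dioxolan-2-yl member.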